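How close can someone get to this step's barrier and transition state from the drawn structures alone?

Let us start with what the forecaster could see, and what not. It had the structures and the bonds that change, and it had no number of the calculation. Here is the step as drawn: `C[C@@H:9](c1ccc(C#N)cc1)/[CH:1]=[CH:7]\[CH:2]=[CH2:4]>>C/[C:9](c1ccc(C#N)cc1)=[CH:1]/[CH:7]=[CH:2]\[CH3:4]`. As drawn, from left to right, this step is a [1,5]-sigmatropic hydrogen shift.

Take the left side of the arrow slowly. C9 carries a methyl group, a para-cyanophenyl ring, H9 and C1. C1 is double-bonded to C7, C7 is joined to C2, and C2 is double-bonded to the methylene end C4. In the drawn product the former H9 is bonded to C4, so H9-C9 breaks and H9-C4 forms. C9-C1 rises to a double bond and C7-C2 rises to a double bond, while C1-C7 drops to a single bond and C2-C4 drops to a single bond.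

The forecaster reasoned that C9 would matter most. It argued that a tertiary benzylic carbon should already have a weakened bond to H9. It expected the growing C9-C1 double bond to be conjugated with the aryl ring. It thought the methyl group would ease the departure of H9 slightly. It judged that the unsubstituted methylene end C4 should accept the hydrogen readily. It expected the new conjugation in the product to make the step exothermic and to pull the barrier down a little further. The forecaster concluded that these effects should leave the barrier under that of an unsubstituted shift.

The forecaster expected H9 to lie nearly equidistant from C9 and C4 at the saddle point. It reasoned that an exothermic step from a benzylic carbon should leave H9-C9 somewhat shorter than H9-C4. The forecaster concluded that the transition state would be central, since the carbon skeleton should be about midway through its rehybridization.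

Now to the calculation. The path has a single stage. The saddle point on this path has a single imaginary frequency of 1525i cm-1. H9-C9 makes up 52% of the stretching of the two forming and breaking bonds in the imaginary mode, and H9-C4 makes up 48% of the stretching of the two forming and breaking bonds in the imaginary mode.

Take the bond that breaks. The computed structures have H9-C9 at 1.10 Å at the reactant end of the path and H9-C9 at 1.45 Å at the transition state. The forecast of 1.38 Å for H9-C9 turned out 0.07 Å too short, which counts as a hit.

Over at C4, the optimised structure has H9-C4 at 1.44 Å. The forecast of 1.47 Å for H9-C4 turned out 0.03 Å too long, which counts as a hit. H9-C4 at the transition state, 1.44 Å, and H9-C9, 1.45 Å, are about the same. The path closes with H9-C4 at 1.10 Å at the product end of the path.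

Two further measures help here: the bond orders are of Wiberg's kind, in the IAO basis and the charges are IAO charges, at B3LYP-D3(BJ)/def2-SVP. The migrating hydrogen carries 0.14 e on H9 at the reactant end of the path and 0.14 e on H9 at the transition state. The carbon that gives it up has -0.10 e on C9 at the reactant end of the path and -0.06 e on C9 at the transition state. The carbon that receives it has -0.28 e on C4 at the reactant end of the path and -0.34 e on C4 at the transition state.

What about the bonds themselves? The saddle point has H9-C9 with a bond order of 0.44 and H9-C4 with a bond order of 0.45. Along the carbon chain there are C9-C1 with a bond order of 1.27 and C7-C2 with a bond order of 1.39. Beside them stand C1-C7 with a bond order of 1.52 and C2-C4 with a bond order of 1.43. Along the path H9-C9 and H9-C4 change together. H9-C9 has made 52% of its change in bond order at the transition state, and H9-C4 has made 47% of its change in bond order. The two forming and breaking bonds have made 50% of their change in bond order on average. The blind forecast that the transition state would be central holds: this is a central transition state.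

That leaves the energy of the step. What follows is electronic energy at PBE0-D3(BJ)/def2-SVP on geometries from B3LYP-D3(BJ)/def2-SVP in the gas phase, with each barrier counted from the reactant at its lowest located minimum, wherever nothing else is named. The step as a whole has a reaction energy that comes to -7.1 kcal/mol between the reactant and the product, each at its lowest located minimum, in electronic energy at PBE0-D3(BJ)/def2-SVP//B3LYP-D3(BJ)/def2-SVP in the gas phase.

Does the medium move the barrier? At B3LYP-D3(BJ)/def2-SVP, in electronic energy, the SMD (solvation model based on density) continuum model of acetonitrile in place of the gas phase moves the barrier, counted from the reactant at its lowest located minimum, by 0.9 kcal/mol: the two values count as about the same. At B3LYP-D3(BJ)/def2-SVP, in electronic energy, the SMD (solvation model based on density) continuum model of toluene in place of the gas phase moves the barrier, counted from the reactant at its lowest located minimum, by 0.4 kcal/mol: the two values count as about the same.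

Finally the height itself. One set of structures, the saddle point and the minima on both sides as optimised at B3LYP-D3(BJ)/def2-SVP, gives a barrier in electronic energy above the reactant at its lowest located minimum in the gas phase of 33.2 kcal/mol at B3LYP-D3(BJ)/def2-SVP, 37.0 kcal/mol at B3LYP/6-31G(d), 34.0 kcal/mol at B3LYP-D3(BJ)/6-31G(d), 37.4 kcal/mol at M06-2X/def2-TZVP and 31.1 kcal/mol at PBE0-D3(BJ)/def2-SVP. The blind forecast of 30.0 kcal/mol for the barrier in electronic energy above the reactant at its lowest located minimum at PBE0-D3(BJ)/def2-SVP//B3LYP-D3(BJ)/def2-SVP in the gas phase turned out 1.1 kcal/mol too low, which counts as a hit.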